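Which groups sit on or next to the reacting atoms of this step, `COC(=O)[N-:5][N+:8](C)=[CH2:3].CO[C:6](C)=[CH2:7]>>COC(=O)[N:5]1[N:8](C)[CH2:3][CH2:7][C@:6]1(C)OC`?

As drawn, from left to right, this step is a 1,3-dipolar cycloaddition of an azomethine imine to an alkene.

What does the azomethine imine bring? In `COC(=O)[N-:5][N+:8](C)=[CH2:3]` three atoms stand in a row: N5, N8 and C3. N5 carries the formal negative charge and a methoxycarbonyl group. N8 carries the formal positive charge and a methyl group, and it is double-bonded to C3, a methylene end.

What does the alkene bring? In `CO[C:6](C)=[CH2:7]` the double bond joins C6 and C7. C6 bears a methoxy group and a methyl group, and C7 is a methylene end.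

Which bonds are new on the product side? C3-C7 forms between the two methylene ends. N5-C6 forms between the nitrogen with the methoxycarbonyl group and the alkene carbon with the methoxy group.

Which bonds are gone as double bonds? C3-N8 drops to a single bond, and C7-C6 drops to a single bond. The formal charges on N5 and N8 are gone as well.

What is the product? `COC(=O)[N:5]1[N:8](C)[CH2:3][CH2:7][C@:6]1(C)OC` is a single molecule with a ring of five atoms, three carbons and two nitrogens. In it, C3 and C7 are adjacent methylene groups linking N8 to C6, and C6 is drawn as a stereocentre.

The geometries come from B3LYP-D3(BJ)/def2-SVP and stay the same at both levels; a reaction energy is the difference between the separate, relaxed molecules of the two sides; the energies are electronic, in the gas phase.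

For this step the calculation gives a reaction energy of -47.4 kcal/mol at B3LYP-D3(BJ)/def2-SVP and of -37.5 kcal/mol at B3LYP-D3(BJ)/def2-TZVP: a shift of +9.9 kcal/mol.

Over 238 counted steps of this class, shifts run from +8.0 kcal/mol to +10.1 kcal/mol in eight cases of ten, with a median of +8.8 kcal/mol; among those counted, this step lies inside that span.

With a further step of this class in hand, add 8.8 kcal/mol to its reaction energy at B3LYP-D3(BJ)/def2-SVP to estimate the one at B3LYP-D3(BJ)/def2-TZVP, give or take 1.3 kcal/mol, that span's farthest reach from its median; what the margin covers is the shift's spread among the counted steps, not the error of either level.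

For this step the rule yields -47.4 kcal/mol plus 8.8 kcal/mol, that is -38.6 kcal/mol; at B3LYP-D3(BJ)/def2-TZVP the calculation gives -37.5 kcal/mol, 1.1 kcal/mol away, inside the margin. With the geometries unchanged, a better level, ωB97M-V/def2-TZVP, gives this step a reaction energy of -49.5 kcal/mol.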